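Notes to self on a forecast and what the calculation made of it. The forecaster could see the drawn structures, the list of bonds that change, and what was being asked; it saw none of the computed lengths, bond orders or energies. The reactant is `[H]/N=[CH:1]/[C:9](C)(C)[C:2](C)=O`, and the products are `C[C:9](C)=[C:1]=N` and `C[CH:2]=O`. Reading the drawings: C9 carries two methyl groups, the imine carbon C1 and the acetyl carbon C2. Between reactant and products C2-H1 forms, C1-H1 breaks and C9-C2 breaks. The reacting atoms C1, C9, C2 and H1 form a ring of four atoms at the transition state.

Now the reasoning from the structures alone. The forecaster reasoned that a ring this small would force a strongly bent hydrogen transfer, and that the developing pi systems would overlap poorly. It reasoned that such a shift tied to carbon-carbon cleavage should be intrinsically costly. The methyl groups on C9 were expected to help somewhat by stabilising the developing planar character there. The forecaster thought that the carbonyl oxygen could take up electron density as H1 comes to C2. The forecaster judged the cumulated product to be a high-energy group, so the transition state should be late. For the geometry it expected C9-C2 to be stretched almost to the point of severance. The new C2-H1 bond should in the forecaster's view be only moderately stretched beyond its final value.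

Bond orders (Wiberg, IAO basis) and IAO charges are ours, at B3LYP-D3(BJ)/def2-SVP on the geometries of the RGD1 data set. The saddle point and the energies are that set's own: electronic energies at B3LYP-D3/TZVP in the gas phase, each side as the set optimised it, each molecule on its own. The set assigned the saddle point to this reaction with a trained classifier, and it reports no path followed from it at a DFT level.

Geometry of the four-membered ring comes next in these notes. For the new bond to hydrogen the optimised saddle point has C2-H1 at 1.26 Å at the transition state. On that distance: the forecast of 1.45 Å for C2-H1 is 0.19 Å longer than the calculated value. The old bond to hydrogen is worth a line too: C1-H1 at the transition state, 1.79 Å, is longer than C2-H1, 1.26 Å. The carbon-carbon bond that breaks appears with C9-C2 at 1.69 Å at the transition state. The forecast of 2.15 Å for C9-C2 is 0.46 Å longer than the calculated value.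

Then the bond orders, as shares of change. For the two bonds to H1: C2-H1 has made 71% of its change in bond order, and C1-H1 has made 80% of its change in bond order. For the carbon-carbon bond: C9-C2 has made 21% of its change in bond order. To set against that, C2-H1 is further along than C9-C2 at the transition state, and C1-H1 is further along than C9-C2 at the transition state. Averaged, on average the three forming and breaking bonds stand at 57% of their change in bond order at the transition state, with a synchronicity of 0.68 at the transition state. As to where the saddle point stands between the two sides: the blind forecast that the transition state would be late does not hold: the saddle point is central.

Energies to finish. The step has a 27.4 kcal/mol reaction energy. For the way back the data set gives a reverse barrier above the separate products that comes to 46.8 kcal/mol. In the forward direction the calculation finds a barrier of 74.2 kcal/mol above the reactant. Against this number, the blind forecast of 68.0 kcal/mol for the barrier lies 6.2 kcal/mol under the calculated value.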